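What sits at the reacting atoms as drawn? In `O=[CH:6][OH:3].O[C:9](O)=[O:1]>>O=[C:6]=[O:3].O[CH:9](O)[OH:1]`, the carbon C6 of formic acid bears H6, a carbonyl oxygen and the hydroxyl oxygen O3, which carries H3, and the carbon C9 of carbonic acid bears two hydroxyl groups and the carbonyl oxygen O1. In this step, as in every member of its class, a carbon-hydrogen bond forms, a hydrogen-oxygen bond forms, a carbon-hydrogen bond breaks, a hydrogen-oxygen bond breaks, a carbon-oxygen single bond becomes a double bond and a carbon-oxygen double bond becomes a single bond; the members are steps that start from two molecules, all from a public data set and recomputed here. The class takes in which changing bonds share an atom and leaves out all else in a structure; in size the members go up to 9 non-hydrogen atoms.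

Which atoms take part? Each reactant holds a single carbon, and both carbons react. Each reactant also gives one oxygen to the change: O3 on formic acid and O1 on carbonic acid.

Which bonds change between them? Formic acid gives up both of its hydrogens, one from carbon and one from oxygen. C6-H6 breaks and C9-H6 forms, so H6 moves from C6 to C9. O3-H3 breaks and H3-O1 forms, so H3 moves from O3 to O1. C6-O3 rises to a double bond, and C9-O1 drops to a single bond.

What links these atoms at the saddle point? There the reacting atoms form a ring of six atoms: C6, H6, C9, O1, H3 and O3.

What is new in the products? Carbon dioxide, `O=[C:6]=[O:3]`, has C6 bearing two double bonds to oxygen and no hydrogen. Methanetriol, `O[CH:9](O)[OH:1]`, has C9 bearing the former H6 and three hydroxyl groups, one of them newly made from O1 and H3.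

Barriers from the separated molecules, in electronic energy, in the gas phase, on geometries optimised at B3LYP-D3(BJ)/def2-SVP. From B3LYP-D3(BJ)/def2-SVP to ωB97M-V/def2-TZVP this step's barrier goes from 34.9 kcal/mol to 44.5 kcal/mol: by +9.6 kcal/mol. The class's own record, 30 steps computed alike: a median move of +9.1 kcal/mol, eight of ten from +8.1 kcal/mol to +10.1 kcal/mol: this step lies inside that span. For a next step of this class computed alike, add the class's median to its barrier at B3LYP-D3(BJ)/def2-SVP and allow 1.0 kcal/mol either way for the barrier at ωB97M-V/def2-TZVP: it held in eight of ten or more of these steps. With nothing added this step's barriers at B3LYP-D3(BJ)/def2-SVP and at ωB97M-V/def2-TZVP lie 9.6 kcal/mol apart; adding the median gives 44.0 kcal/mol and leaves 0.5 kcal/mol: within the allowance. This step is one of the 30 steps counted.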